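`O=S(=O)(c1ccccc1)[CH:3]=[N+:5]=[N-:9].N#CC[C:8]#[CH:4]`

Notes for later. Start from the ring: five atoms carry the bond changes, and going round they are C3, N5, N9, C4 and C8. Three of them come from one molecule and two from the other. The whole step as drawn, with labels on the reacting atoms: `O=S(=O)(c1ccccc1)[CH:3]=[N+:5]=[N-:9].N#CC[C:8]#[CH:4]>>N#CC[C:8]1=[CH:4][N:9]=[N:5][C@H:3]1S(=O)(=O)c1ccccc1`. As drawn, from left to right, this step is a 1,3-dipolar cycloaddition of a diazo compound to an alkyne.

Left side first. In `[N-:9]=[N+:5]=[CH:3]S(=O)(=O)c1ccccc1`, C3 bears one hydrogen and the phenylsulfonyl group and is double-bonded to N5. N5 carries the formal plus charge. N9 stands at the end of the chain, double-bonded to N5, and carries the formal minus charge. In `[CH:4]#[C:8]CC#N`, C4 is the terminal carbon of the triple bond and has one hydrogen. C8 is the inner carbon of that triple bond and carries a methylene group that leads on to the cyano group.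

Now the right side, `N#CC[C:8]1=[CH:4][N:9]=[N:5][C@H:3]1S(=O)(=O)c1ccccc1`. All five labelled atoms stand in one ring: C3 is joined to N5 and C8, N5 to N9, N9 to C4, and C4 to C8. C3 keeps its hydrogen and its sulfonyl group and is drawn with a defined configuration. C4 keeps its hydrogen, and C8 keeps the methylene group. Two bonds form: C3-C8 closes one side of the ring and N9-C4 closes the other. C3-N5 drops to a single bond. C8-C4 is drawn triple on the left and double on the right. The phenyl ring and the cyano group are drawn alike on both sides.

Conventions for the numbers. What follows is electronic energy at B3LYP-D3(BJ)/def2-SVP in the gas phase wherever nothing else is named, with each barrier counted from the complex of the two partners. By bond order is meant the Wiberg bond order in the IAO basis.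

Where does the transition state lie? The transition state comes at 32% of the stretch of the path in which the bonds change. Judged by how far the bond changes have come, the transition state is early.

What do C3-C8 and N9-C4 look like at that point? At 32% of the stretch of the path in which the bonds change the electronic energy at B3LYP-D3(BJ)/def2-SVP in the gas phase is 16.9 kcal/mol above the complex of the two partners, with C3-C8 at 2.28 Å (bond order 0.29), N9-C4 at 2.28 Å (0.27).

How high is the barrier, then? The calculation gives a barrier in electronic energy above the complex of the two partners at B3LYP-D3(BJ)/def2-SVP in the gas phase that comes to 16.9 kcal/mol. Right beside it goes a barrier in electronic energy above the complex of the two partners at ωB97M-V/def2-TZVP//B3LYP-D3(BJ)/def2-SVP in the gas phase that comes to 20.7 kcal/mol. The path has a single stage.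

What do the same two bonds, C3-C8 and N9-C4, look like on the other side of the barrier? At 97% of the stretch of the path in which the bonds change the electronic energy at B3LYP-D3(BJ)/def2-SVP in the gas phase is 39.6 kcal/mol below the complex of the two partners, with C3-C8 at 1.56 Å (bond order 0.99), N9-C4 at 1.57 Å (1.01). At 97% of that stretch the path is not yet at its end: the energy there lies 13.3 kcal/mol above the minimum at the product end of the path. The step has a -52.9 kcal/mol reaction energy in electronic energy between the minima at the two ends of the path at B3LYP-D3(BJ)/def2-SVP in the gas phase.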